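I start from the drawing: `C/[C:4](C(=O)C(F)(F)F)=[S+:6]\[O-:9].FC(F)(F)OC[C:8]#[CH:3]>>C[C@@:4]1(C(=O)C(F)(F)F)[S:6][O:9][CH:3]=[C:8]1COC(F)(F)F`. C4 carries a methyl group and a carbonyl group that ends in a trifluoromethyl group. C4 is double-bonded to S6, and S6 holds O9. S6 bears a formal plus charge, O9 a formal minus charge. C8 and C3 are the two ends of a triple bond. C3 carries one hydrogen. C8 carries a methylene group with a trifluoromethoxy group on it. Two bonds form: C4-C8 and O9-C3. C4-S6 drops to a single bond, and C8-C3 drops to a double bond. The product holds a ring of five atoms: C4, C8, C3, O9 and S6.

The step drawn here, read from left to right, is a 1,3-dipolar cycloaddition of a sulfine (a thiocarbonyl oxide) to an alkyne. This sulfine has two forms, and this step starts from the one with the larger group on carbon across from the oxygen; its barrier and reaction energy count from that form alone.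

I fix the geometries now. The saddle point and the minima on both sides were optimised at B3LYP-D3(BJ)/def2-SVP in the gas phase. Every other level is a single point on those geometries. At the saddle point the reacting atoms form a ring of five atoms. How high is the barrier of this step? How far does its number differ from level to level? What follows is electronic energy at B3LYP-D3(BJ)/def2-SVP in the gas phase, with each barrier counted from the separated molecules, wherever nothing else is named.

I take the shifts before the barriers. Two levels keep the functional of the geometry and swap its basis set. Going from B3LYP-D3(BJ)/def2-SVP to B3LYP-D3(BJ)/6-31G(d)//B3LYP-D3(BJ)/def2-SVP, in electronic energy in the gas phase, moves the barrier, counted from the separated molecules, by 0.5 kcal/mol: the two values count as about the same. Now the other basis set: going from B3LYP-D3(BJ)/def2-SVP to B3LYP-D3(BJ)/def2-TZVP//B3LYP-D3(BJ)/def2-SVP, in electronic energy in the gas phase, raises the barrier, counted from the separated molecules, by 8.5 kcal/mol. Two further levels keep the basis set of the geometry and swap the functional. I take them in turn. Going from B3LYP-D3(BJ)/def2-SVP to PBE0-D3(BJ)/def2-SVP//B3LYP-D3(BJ)/def2-SVP, in electronic energy in the gas phase, moves the barrier, counted from the separated molecules, by 0.2 kcal/mol: the two values count as about the same. Then the second of them: going from B3LYP-D3(BJ)/def2-SVP to ωB97X-D/def2-SVP//B3LYP-D3(BJ)/def2-SVP, in electronic energy in the gas phase, raises the barrier, counted from the separated molecules, by 5.3 kcal/mol. One level swaps both. Going from B3LYP-D3(BJ)/def2-SVP to M06-2X/6-311+G(d,p)//B3LYP-D3(BJ)/def2-SVP, in electronic energy in the gas phase, raises the barrier, counted from the separated molecules, by 5.4 kcal/mol.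

Now the heights themselves, in the same order. My starting value is a barrier that comes to 13.9 kcal/mol in electronic energy above the separated molecules at B3LYP-D3(BJ)/def2-SVP in the gas phase. The first swap of basis set brings a barrier that comes to 13.4 kcal/mol in electronic energy above the separated molecules at B3LYP-D3(BJ)/6-31G(d)//B3LYP-D3(BJ)/def2-SVP in the gas phase. The second brings a barrier that comes to 22.4 kcal/mol in electronic energy above the separated molecules at B3LYP-D3(BJ)/def2-TZVP//B3LYP-D3(BJ)/def2-SVP in the gas phase. For the first swap of functional I arrive at a barrier that comes to 13.7 kcal/mol in electronic energy above the separated molecules at PBE0-D3(BJ)/def2-SVP//B3LYP-D3(BJ)/def2-SVP in the gas phase. The second swap of functional leaves me with a barrier that comes to 19.2 kcal/mol in electronic energy above the separated molecules at ωB97X-D/def2-SVP//B3LYP-D3(BJ)/def2-SVP in the gas phase. The level that swaps both gives a barrier that comes to 19.3 kcal/mol in electronic energy above the separated molecules at M06-2X/6-311+G(d,p)//B3LYP-D3(BJ)/def2-SVP in the gas phase.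

What about the product side? I keep the order of levels once again. The calculation starts me with a -64.0 kcal/mol reaction energy in electronic energy between the separate, relaxed molecules of the two sides at B3LYP-D3(BJ)/def2-SVP in the gas phase. Next comes a -62.8 kcal/mol reaction energy in electronic energy between the separate, relaxed molecules of the two sides at B3LYP-D3(BJ)/6-31G(d)//B3LYP-D3(BJ)/def2-SVP in the gas phase. The other basis set brings a -45.9 kcal/mol reaction energy in electronic energy between the separate, relaxed molecules of the two sides at B3LYP-D3(BJ)/def2-TZVP//B3LYP-D3(BJ)/def2-SVP in the gas phase. I then note a -71.1 kcal/mol reaction energy in electronic energy between the separate, relaxed molecules of the two sides at PBE0-D3(BJ)/def2-SVP//B3LYP-D3(BJ)/def2-SVP in the gas phase. Beside it I write a -68.9 kcal/mol reaction energy in electronic energy between the separate, relaxed molecules of the two sides at ωB97X-D/def2-SVP//B3LYP-D3(BJ)/def2-SVP in the gas phase. My last entry is a -63.5 kcal/mol reaction energy in electronic energy between the separate, relaxed molecules of the two sides at M06-2X/6-311+G(d,p)//B3LYP-D3(BJ)/def2-SVP in the gas phase. Outside that comparison, for steps of this kind the more reliable ωB97M-V/def2-TZVP puts the reaction energy about 10 kcal/mol higher than M06-2X/6-311+G(d,p) does, which would make it about -54 kcal/mol for this step. ωB97M-V/def2-TZVP also gives this step a barrier of 24.6 kcal/mol.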